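Let us put the reactant on the board, `C[C@:3]12C[C@H:6]1[C@H:7]1N[C@H:1]12`, and read what sits where. Four carbons, C3, C6, C7 and C1, make up a four-membered ring. C3 carries the methyl group. A methylene carbon bridges C3 and C6, so that edge of the four-membered ring also belongs to a three-membered carbon ring. A nitrogen with its hydrogen bridges C7 and C1, so the opposite edge belongs to a three-membered ring with nitrogen in it. The product is `C[C:3]1=[CH:1]N[CH:7]=[CH:6]C1`, a single six-membered ring in which the methylene carbon and the nitrogen are still in place.

What has to happen is then plain from the drawings. C3-C6 breaks and C7-C1 breaks. C3-C1 rises to a double bond, and C6-C7 rises to a double bond as well. The reacting atoms form a ring of four atoms at the transition state.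

Before we look at any numbers, let us hear a forecaster who saw only the drawings. The forecaster reasoned that a fully synchronous opening of the four-membered ring would be awkward, so it expected an uneven passage through a single transition state, with no pause on the way. The forecaster thought that the lone pair on nitrogen could support whatever deficiency develops at C7 or C1. It therefore expected C7-C1 to stretch first and C3-C6 to come after, since to the forecaster C3-C6 would have only the methyl-bearing C3 to help it. The forecaster argued that trading three small rings for one should release a great deal of energy, so the transition state should look like the reactant. It also guessed that an isomer of this sort would open on gentle warming.

Now we walk along the path. Two conventions first: energies are given in electronic energy at B3LYP-D3(BJ)/def2-SVP in the gas phase, unless something else is named, and a barrier is counted from the minimum at the reactant end of the path. And the bond orders are of Wiberg's kind, in the IAO basis.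

We begin on the climb and look at the two ring-fusion bonds: 27% into the stretch of the path in which the bonds change, the electronic energy at B3LYP-D3(BJ)/def2-SVP in the gas phase stands at 33.2 kcal/mol above the minimum at the reactant end of the path; C3-C6 is 1.63 Å long (bond order 0.82), C7-C1 is 1.68 Å long (0.79).

Next we want to see where the top of the hill is in terms of the same two bonds. In the calculation, 77% into that stretch the energy stands at 50.8 kcal/mol; C3-C6 is 1.89 Å long (bond order 0.35), C7-C1 is 1.91 Å long (0.28). That is the saddle point itself, and the climb to it is a barrier in electronic energy above the minimum at the reactant end of the path at B3LYP-D3(BJ)/def2-SVP in the gas phase that comes to 50.8 kcal/mol. Single points on the same geometries give a barrier in electronic energy above the minimum at the reactant end of the path at ωB97M-V/def2-TZVP//B3LYP-D3(BJ)/def2-SVP in the gas phase that comes to 52.6 kcal/mol.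

With the path laid out, we can go through the four questions the forecaster answered. On the height of the hill, the blind forecast of 24.0 kcal/mol for the barrier in electronic energy above the minimum at the reactant end of the path at B3LYP-D3(BJ)/def2-SVP in the gas phase came out 26.8 kcal/mol too low. As for the place of the saddle point, the blind forecast that the transition state would be early does not hold: judged by how far the bond changes have come, the transition state is late. The forecast that the path would run in one stage holds: the path has a single stage. Turning to the sequence of the two breaking bonds: the forecast that C7-C1 would change before C3-C6 along the path has the numbers leaning its way: they put C7-C1 ahead, though not by enough on every measure for a firm call.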